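The bonds that have to be broken in `CCC(=O)[C:1]1=[CH:9][CH2:10][S:6](=O)(=O)[CH2:7][CH:8]=[C:5]1C>>CCC(=O)/[C:1]([CH:9]=[CH2:10])=[C:5](\C)[CH:8]=[CH2:7].O=[S:6]=O` are C10-S6 and C7-S6, and the double bonds that have to be made are C10-C9, C1-C5 and C8-C7. The step drawn here, read from left to right, is a cheletropic loss of sulfur dioxide from a 2,7-dihydrothiepine 1,1-dioxide to a hexa-1,3,5-triene whose middle double bond is cis along the chain. In the triene that forms, the chain runs cis through the middle double bond, so the two other groups on that bond, one of them a methyl group, stand cis to each other; whether the bond is labelled E or Z depends only on the priority ranks of its groups.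

What does the reactant carry at these atoms? It is a seven-membered ring of C1, C9, C10, S6, C7, C8 and C5. S6 bears two oxygens and stands between the methylene carbons C10 and C7. The ring's two double bonds are C9-C1 and C5-C8. C1 bears a propanoyl group, C5 a methyl group, and C9 and C8 one hydrogen each.

What is new in the products? S6 departs with both its oxygens as sulfur dioxide, `O=S=O`, and the ring is open. C9-C1 and C5-C8 drop to single bonds. In the triene `[CH2:7]=[CH:8]/[C:5](C)=[C:1](\[CH:9]=[CH2:10])C(=O)CC`, C10 and C7 are now methylene ends, and C1-C5 is the middle double bond, with C9 on C1 and C8 on C5 each heading a vinyl group.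

The geometries come from B3LYP-D3(BJ)/def2-SVP; the barriers, electronic energies in the gas phase, count from the reactant at its lowest located minimum. The barrier of this step: 38.7 kcal/mol at M06-2X/def2-TZVP; 41.4 kcal/mol at ωB97M-V/def2-TZVP; the move, +2.7 kcal/mol. That move has a median of +2.7 kcal/mol in its class (109 steps computed alike) and runs from +2.5 kcal/mol to +3.0 kcal/mol in eight of ten: this step lies inside that span. The barrier at ωB97M-V/def2-TZVP of a next step computed alike is estimated by its barrier at M06-2X/def2-TZVP with the class's median added, give or take 0.3 kcal/mol: the sum lay that near in eight of ten or more of the steps counted. Taken as it is, this step's barrier at M06-2X/def2-TZVP misses the one at ωB97M-V/def2-TZVP by 2.7 kcal/mol; the class's median added gives a sum of 41.4 kcal/mol, 0.0 kcal/mol away: within the allowance. This step belongs to the 109 steps counted.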